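Two bonds have to form in `C=CC[N+:4](=[CH2:6])[O-:1].CC(=O)N(C)[CH:8]=[CH2:2]>>C=CC[N:4]1[CH2:6][C@H:8](N(C)C(C)=O)[CH2:2][O:1]1`: C6-C8 and O1-C2. C6-N4 drops to a single bond. C8-C2 drops to a single bond as well. I check the atoms. C6 is the methylene end on N4, and O1 is bonded to N4 too. C8 carries the amide nitrogen, and C2 is the bare methylene end of the alkene. The allyl group on N4 stays untouched. In the product, N4 and O1 carry no formal charge. The new ring holds five atoms: N4, C6, C8, C2 and O1.

As drawn, from left to right, this step is a 1,3-dipolar cycloaddition of a nitrone to an alkene.

Now I want the cost of reaching the saddle point. One saddle point, yet several numbers can carry the name barrier. Which kind of energy do I quote? From which starting point do I count?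

I fix my convention first: energies are given in electronic energy at ωB97M-V/def2-TZVP//B3LYP-D3(BJ)/def2-SVP in the gas phase and a barrier is counted from the separated molecules, unless something else is named. The calculation gives a 17.1 kcal/mol barrier above the separated molecules, in electronic energy at ωB97M-V/def2-TZVP//B3LYP-D3(BJ)/def2-SVP in the gas phase. That is my base number, and I go through the kinds of energy from here.

Zero-point energy goes in first: the saddle point now carries an 18.6 kcal/mol barrier above the separated molecules, in electronic energy with zero-point energy at ωB97M-V/def2-TZVP//B3LYP-D3(BJ)/def2-SVP in the gas phase.

Enthalpy is next: I write down a 17.9 kcal/mol barrier above the separated molecules, in enthalpy at ωB97M-V/def2-TZVP//B3LYP-D3(BJ)/def2-SVP in the gas phase.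

Free energy comes after that: now I have a 31.4 kcal/mol barrier above the separated molecules, in free energy (harmonic, 1 atm) at ωB97M-V/def2-TZVP//B3LYP-D3(BJ)/def2-SVP in the gas phase.

Then I change the treatment of the low modes. After Grimme, each vibration's entropy lies between that of a harmonic oscillator and that of a free rotor, the softer the vibration the closer to the rotor, while zero-point energy and enthalpy stay harmonic. This treatment brings a 32.4 kcal/mol barrier above the separated molecules, in free energy (low modes after Grimme, 1 atm) at ωB97M-V/def2-TZVP//B3LYP-D3(BJ)/def2-SVP in the gas phase.

The standard state is the last switch. For the harmonic case I note a 29.5 kcal/mol barrier above the separated molecules, in free energy (harmonic, 1 M) at ωB97M-V/def2-TZVP//B3LYP-D3(BJ)/def2-SVP in the gas phase. For the low modes after Grimme I note a 30.5 kcal/mol barrier above the separated molecules, in free energy (low modes after Grimme, 1 M) at ωB97M-V/def2-TZVP//B3LYP-D3(BJ)/def2-SVP in the gas phase.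

Now the starting point. Two partners offer two possible zeros. Returning to electronic energy, I switch the zero, and this saddle point then carries a 21.5 kcal/mol barrier above the complex of the two partners, in electronic energy at ωB97M-V/def2-TZVP//B3LYP-D3(BJ)/def2-SVP in the gas phase.

Once more in free energy, I find a 25.7 kcal/mol barrier above the complex of the two partners, in free energy (harmonic, 1 M) at ωB97M-V/def2-TZVP//B3LYP-D3(BJ)/def2-SVP in the gas phase.

How far apart do the two zeros lie? Counted from the complex of the two partners the barrier in electronic energy at B3LYP-D3(BJ)/def2-SVP in the gas phase is 6.6 kcal/mol higher than counted from the separated molecules. One caution: in a basis of this size each partner borrows the other's basis functions once the two are close, which lowers the complex and the transition state by a few kcal/mol against the separated molecules (basis-set superposition).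

Now the end of the path. The step has a reaction energy of -17.7 kcal/mol between the minima at the two ends of the path, in electronic energy at B3LYP-D3(BJ)/def2-SVP in the gas phase. The calculation also gives a reaction energy of -23.3 kcal/mol between the minima at the two ends of the path, in electronic energy at ωB97M-V/def2-TZVP//B3LYP-D3(BJ)/def2-SVP in the gas phase.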